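`COC(=O)C[N+:3](=[CH2:6])[O-:8].FC(F)[C:2]#[CH:5]>>COC(=O)C[N:3]1[CH2:6][C:2](C(F)F)=[CH:5][O:8]1`

`CC[N+:3](=[CH2:6])[O-:8].FC(F)[C:2]#[CH:5]>>CC[N:3]1[CH2:6][C:2](C(F)F)=[CH:5][O:8]1`

One class holds both reactions shown: taken from left to right as drawn, either one is a 1,3-dipolar cycloaddition of a nitrone to an alkyne.

One group separates the two reactions: N3 carries a (methoxycarbonyl)methyl group in the (methoxycarbonyl)methyl member and an ethyl group in the ethyl member. The left-hand side of each reaction holds two molecules. One is the nitrone, in which N3 bears the varied group, a double bond to the methylene carbon C6, a single bond to O8 and a positive formal charge, while O8 bears a negative formal charge. The other, the same in both members, is a terminal alkyne: C5 carries hydrogen, C2 carries a difluoromethyl group, and a triple bond joins them. The right-hand side of each reaction holds one uncharged molecule with a ring of five atoms: N3, C6, C2, C5 and O8. Two bonds are new there, C6-C2 and O8-C5, and none is gone. C6-N3 drops to a single bond, and C2-C5, a triple bond on the left-hand side, is a double bond on the right-hand side. On both sides the varied group is bonded directly to N3, one end of C6-N3, and N3 stands next to C6 and O8, the atoms that take up the new bonds.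

Only the level changes; the reaction energies stay electronic and in the gas phase; lower means more negative or less positive, and a lower member is named only where the two differ by more than 1.0 kcal/mol; one definition serves both members: right-hand side less left-hand side, taken between the separate, relaxed molecules of the two sides; structures are not part of the comparison: reactants and products are those optimised at B3LYP-D3(BJ)/def2-SVP for both levels.

At M06-2X/def2-TZVP the (methoxycarbonyl)methyl member shows a reaction energy of -57.2 kcal/mol, the ethyl member one of -54.1 kcal/mol, so that the (methoxycarbonyl)methyl member lies 3.1 kcal/mol lower.

The (methoxycarbonyl)methyl member's reaction energy at ωB97M-V/def2-TZVP amounts to -59.2 kcal/mol, the ethyl member's to -55.8 kcal/mol; the two differ by 3.4 kcal/mol, with the (methoxycarbonyl)methyl member the lower.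

The difference, the ethyl member's reaction energy less the (methoxycarbonyl)methyl member's, is what a formal exchange would cost or give: the ethyl member's reaction forwards together with the (methoxycarbonyl)methyl member's backwards.

On going from M06-2X/def2-TZVP to ωB97M-V/def2-TZVP the reaction energy of the (methoxycarbonyl)methyl member shifts by -2.0 kcal/mol, the one of the ethyl member by -1.7 kcal/mol; the difference was +3.1 kcal/mol and becomes +3.4 kcal/mol: a change of 0.3 kcal/mol.

From 297 reactions of this class 293 pairs were formed and counted: a reaction energy shifts by 2.7 kcal/mol in the median, a difference by 0.3 kcal/mol (sizes only); eight in ten differences change by 0.6 kcal/mol at most; of 196 pairs with a lower member at M06-2X/def2-TZVP, that member is still the lower at ωB97M-V/def2-TZVP in 183, the other one in none, and the call is too close in 13; this pair was itself counted.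

For one more pair from the class, the difference at M06-2X/def2-TZVP serves as the estimate at ωB97M-V/def2-TZVP, to within 0.6 kcal/mol eight times out of ten; the ranking is kept in 183 of 196 ranked pairs; single reaction energies are shifted at least twice as much, 2.7 kcal/mol against 0.3 kcal/mol in the median; the 0.6 kcal/mol reflects how the differences scatter, not how accurate either level is.

This pair: a change of 0.3 kcal/mol in the difference, within the 0.6 kcal/mol that covers eight pairs in ten; and the (methoxycarbonyl)methyl member keeps the lower reaction energy from M06-2X/def2-TZVP to ωB97M-V/def2-TZVP.

How often such an estimate holds was counted on some computed cases of the class; for further cases it may hold less often.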